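In the alkene of `[CH:7]#[N+:9][CH2-:1].O=[N+]([O-])/[CH:4]=[CH:6]/C1CC1>>O=[N+]([O-])[C@H:4]1[CH2:1][N:9]=[CH:7][C@@H:6]1C1CC1`, a nitro group sits on C4 and a cyclopropyl group on C6, and each of these two carbons carries one hydrogen. The alkene is drawn with the two groups trans across the double bond C6-C4. Its partner is a chain of three heavy atoms: C7, a terminal carbon with one hydrogen, is triple-bonded to N9, and N9 is joined to the methylene end C1. N9 carries a formal positive charge and C1 a formal negative charge, and the chain bears no substituent beyond its hydrogens.

The two ends of that chain, C7 and C1, are the atoms that meet the alkene. Across the arrow, C1 is bonded to C4, the carbon with the nitro group, and C7 is bonded to C6, the carbon with the cyclopropyl group. So C1-C4 forms and C7-C6 forms, two new bonds in one step, and C6-C4 drops to a single bond. The product has a five-membered ring that runs C4, C1, N9, C7, C6 and back to C4, with one nitrogen and four carbons. The nitro group stands on the ring carbon next to the methylene C1, and the cyclopropyl group stands on the ring carbon next to C7. Between C7 and N9 the product has a double bond where the partner has a triple bond, and neither N9 nor C1 carries a formal charge in the product. C4 and C6 are drawn as stereocentres there.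

The structures leave one question open: how high is the barrier to this step?

Energies are electronic, at B3LYP-D3(BJ)/def2-SVP; the barrier is counted from the complex of the two partners; each number in a solvent rests on single points at the gas-phase geometries and is set against the gas phase; 0.5 kcal/mol or less counts as about the same. For this step the calculation finds a barrier of 6.8 kcal/mol in the gas phase. In the conductor-like model acetonitrile lowers the barrier by 3.2 kcal/mol and toluene lowers it by 1.7 kcal/mol. In SMD acetonitrile lowers the barrier by 2.9 kcal/mol and toluene lowers it by 1.4 kcal/mol. For each solvent the two continuum models, the conductor-like one and SMD, give barriers within 0.5 kcal/mol of each other. Charges are IAO charges. The labelled atoms are C7, N9 and C1 of the chain and C4 and C6 of the alkene; at them C7-C6 and C1-C4 form, C6-C4 drops to a single bond, and N9-C1 is drawn single on both sides of the arrow. At the transition state the labelled atoms bear 0.16 e less charge, signs aside, than at the reactant end of the path. Take 100 steps computed alike whose labelled atoms bear over 0.10 e less charge, signs aside, at the transition state: acetonitrile in the conductor-like model lowers the barrier in 31 of them, leaves it about the same in 37 and raises it in 32; this step is among the 31 with the lower barrier; in SMD acetonitrile lowers this step's barrier.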